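`COC(=O)c1ccc([C:7](=[CH2:9])[N-:1][N+:6]#[C:8]C)cc1>>COC(=O)c1ccc([C:7]2=[N:1][N:6]=[C:8](C)[CH2:9]2)cc1`

`C[C:8]#[N+:6][N-:1][C:7](F)=[CH2:9]>>C[C:8]1=[N:6][N:1]=[C:7](F)[CH2:9]1`

Each of the two reactions drawn here, read from left to right, is a 1,5-electrocyclisation of an N-vinyl nitrile imine.

The single change sits on C7: the 4-(methoxycarbonyl)phenyl member carries a benzene ring there, with a methyl ester at the para position, and the fluoro member carries one fluorine atom. Everything else in the two starting molecules is drawn alike. Reading along the chain, a methylene end, C9, is double-bonded to C7; C7 is bonded to N1, which has the formal negative charge; N1 is bonded to N6, which has the formal positive charge; N6 is triple-bonded to C8; and C8 carries a methyl group. In both reactions the C8-C9 bond forms, and this closes the ring. As drawn, no bond breaks. C7-C9 drops to a single bond, N1-C7 rises to a double bond, and C8-N6 is triple in the reactants and double in the products. Each product is a neutral five-membered ring of C7, N1, N6, C8 and C9, with the two nitrogens adjacent and the ring methylene C9 between C7 and C8. The changed group stays on C7. This atom takes on no new neighbour, and it is bonded directly to C9, one end of the new bond. In the 4-(methoxycarbonyl)phenyl member the ester lies further off, across the benzene ring from C7; in the fluoro member the fluorine stands on C7 itself.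

Gaps of 1.0 kcal/mol or less are left uncalled; one set of geometries, from B3LYP-D3(BJ)/def2-SVP, serves both levels; the zero of both barriers is the reactant at its lowest located minimum; all barriers here are electronic energies in the gas phase.

At M06-2X/def2-TZVP one finds a barrier of 18.2 kcal/mol for the 4-(methoxycarbonyl)phenyl member and of 19.4 kcal/mol for the fluoro member; between the two lies a gap of 1.2 kcal/mol, the 4-(methoxycarbonyl)phenyl member being the lower.

At ωB97M-V/def2-TZVP the calculation gives 14.3 kcal/mol for the 4-(methoxycarbonyl)phenyl member and 15.4 kcal/mol for the fluoro member: the two lie 1.1 kcal/mol apart, and the 4-(methoxycarbonyl)phenyl member has the lower barrier.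

Set against M06-2X/def2-TZVP, ωB97M-V/def2-TZVP moves the 4-(methoxycarbonyl)phenyl member's barrier by -3.9 kcal/mol and the fluoro member's by -4.0 kcal/mol; the gap between the two, counted as the fluoro member's barrier less the 4-(methoxycarbonyl)phenyl member's, changes from +1.2 kcal/mol to +1.1 kcal/mol, by 0.1 kcal/mol.

With 86 pairs of 59 reactions of this class counted, 4.9 kcal/mol is the median size of a barrier's move and 0.1 kcal/mol that of a gap's; eight of ten gaps move by 0.3 kcal/mol or less; of the 25 pairs whose gap is called at M06-2X/def2-TZVP, the order at ωB97M-V/def2-TZVP is the same in 18, the reverse in none and too close to call in 7; the count takes in this pair too.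

For a further pair of this class, the gap at ωB97M-V/def2-TZVP is estimated as the gap at M06-2X/def2-TZVP, plus or minus 0.3 kcal/mol in eight cases of ten; a barrier by itself moves by 4.9 kcal/mol in the median, at least twice as far as a gap (0.1 kcal/mol); what is counted is what the change of level does to a pair's gap, not the error of either level.

For this pair the gap's move is 0.1 kcal/mol: within the 0.3 kcal/mol that covers eight cases of ten; the 4-(methoxycarbonyl)phenyl member has the lower barrier at M06-2X/def2-TZVP and at ωB97M-V/def2-TZVP alike: the order holds.

How often such an estimate holds was counted on some computed cases of the class; for further cases it may hold less often.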